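`C=CC[N:7]=[N+:3]=[N-:2].Fc1ccccc1[C:9]#[CH:4]>>C=CC[n:7]1[n:3][n:2][c:9](-c2ccccc2F)[cH:4]1`

`C=CC[N:7]=[N+:3]=[N-:2].c1coc([C:9]#[CH:4])n1>>C=CC[n:7]1[n:3][n:2][c:9](-c2ncco2)[cH:4]1`

The two reactions drawn here belong to one class: read from left to right, each is a 1,3-dipolar cycloaddition of an azide to an alkyne.

The 2-fluorophenyl member and the oxazol-2-yl member start from the same azide: an allyl chain, with its carbon-carbon double bond at one end and the azide group at the other, attached through N7, with N3 in the middle and N2 at the tip. Each member also has a terminal alkyne, whose triple bond joins C4, the carbon that carries a hydrogen, to C9, the carbon that carries the substituent.

Two new bonds form in each member: N7-C4 and N2-C9. These close a five-membered ring of three nitrogens and two carbons. No bond is drawn as breaking: C4-C9 and N3-N2 both end up as bonds of that ring.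

The one change is the group on C9. In the 2-fluorophenyl member it is a benzene ring, with a fluorine on the ring carbon next to the point of attachment. In the oxazol-2-yl member it is a five-membered ring holding one oxygen and one nitrogen, attached through the carbon that lies between those two atoms. Each group sits directly on an atom that takes a new bond.

In each product, N7 carries the allyl chain with its double bond untouched, C4 keeps its hydrogen, and C9 carries the group that defines the member.

The kind of energy and the level stay the same throughout: electronic energy, at B3LYP-D3(BJ)/def2-SVP; the energies in both media rest on the geometries optimised in the gas phase; no lower barrier is named where the two lie within 1.0 kcal/mol; either member's barrier starts from the separated molecules.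

The 2-fluorophenyl member comes to a barrier of 13.3 kcal/mol in the gas phase, the oxazol-2-yl member to one of 13.0 kcal/mol; with 0.3 kcal/mol between the two, the barriers are too close to call.

In a conductor-like polarizable continuum model of acetonitrile the barrier is 14.8 kcal/mol for the 2-fluorophenyl member and 13.6 kcal/mol for the oxazol-2-yl member; between the two lies a gap of 1.2 kcal/mol, the oxazol-2-yl member being the lower.

Going from the gas phase to the conductor-like model of acetonitrile, the barrier of the 2-fluorophenyl member moves by +1.5 kcal/mol, that of the oxazol-2-yl member by +0.6 kcal/mol: the gap (the oxazol-2-yl member's barrier less the 2-fluorophenyl member's) goes from -0.3 kcal/mol to -1.2 kcal/mol and so moves by 0.9 kcal/mol.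

Over 420 counted pairs, made of 327 reactions of this class, the same change of medium moves a barrier by 2.0 kcal/mol in the median and a pair's gap by 0.3 kcal/mol, sizes without sign; eight of ten gaps move by 0.8 kcal/mol or less; among the 226 pairs with a called gap in the gas phase the order is the same in the conductor-like model of acetonitrile for 185, the other way round for none and too close to call for 41; the count takes in this pair too.

With a further pair of the class in view, the gap in the conductor-like model of acetonitrile is usually found within 0.8 kcal/mol of the gap in the gas phase; a single barrier is another matter: its median move, 2.0 kcal/mol, is at least twice the gap's, 0.3 kcal/mol; none of these numbers says how accurate the continuum model is.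

Worked on this pair: a move of 0.9 kcal/mol, beyond the allowance of 0.8 kcal/mol; in the gas phase the two are too close to call; in the conductor-like model of acetonitrile the oxazol-2-yl member has the lower barrier.

How often such an estimate holds was counted on some computed cases of the class; for further cases it may hold less often.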